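`CCC[CH2:5][OH:1].FC(F)[C:7](C1CC1)=[O:3]`

How high is the barrier of the step below, and what does that height depend on once the kind of energy and the starting point of the count are chosen?

The alcohol carbon C5 carries a propyl chain, the oxygen O1 with its hydrogen H1, and the hydrogen H5. The carbonyl carbon C7 carries a difluoromethyl group and a three-membered ring, and it is double-bonded to O3. The reaction as drawn is `CCC[CH2:5][OH:1].FC(F)[C:7](C1CC1)=[O:3]>>CCC[CH:5]=[O:1].FC(F)[C@H:7](C1CC1)[OH:3]`. Two bonds form, H5-C7 and H1-O3, and two break, H5-C5 and O1-H1. In the drawing, C5-O1 rises to a double bond and C7-O3 drops to a single bond. As drawn, from left to right, this step is an uncatalysed transfer of two hydrogens from an alcohol to a carbonyl group.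

Three questions are open. How high does the saddle point lie above the reactants? What happens to that height as one kind of energy gives way to the next? What happens to it when the zero of the count moves?

For the numbers that answer them, the level is ωB97M-V/def2-TZVP//B3LYP-D3(BJ)/def2-SVP in the gas phase, the energies are given in electronic energy and a barrier is counted from the separated molecules, unless something else is named. The saddle point has a 26.7 kcal/mol barrier in electronic energy above the separated molecules at ωB97M-V/def2-TZVP//B3LYP-D3(BJ)/def2-SVP in the gas phase. The next kind of energy brings a 23.6 kcal/mol barrier in electronic energy with zero-point energy above the separated molecules at ωB97M-V/def2-TZVP//B3LYP-D3(BJ)/def2-SVP in the gas phase. Enthalpy brings a 22.9 kcal/mol barrier in enthalpy above the separated molecules at ωB97M-V/def2-TZVP//B3LYP-D3(BJ)/def2-SVP in the gas phase.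

The free energy of activation is the difference in Gibbs free energy between the transition state and the reference state, and it is the quantity that enters the rate constant in transition state theory. For this step the calculation finds a 36.6 kcal/mol barrier in free energy (harmonic, 1 atm) above the separated molecules at ωB97M-V/def2-TZVP//B3LYP-D3(BJ)/def2-SVP in the gas phase. Seen as a shift, going from electronic energy to free energy (harmonic, 1 atm) at B3LYP-D3(BJ)/def2-SVP in the gas phase raises the barrier, counted from the separated molecules, by 9.9 kcal/mol. A separate treatment of the low modes brings a 37.4 kcal/mol barrier in free energy (low modes after Grimme, 1 atm) above the separated molecules at ωB97M-V/def2-TZVP//B3LYP-D3(BJ)/def2-SVP in the gas phase. The choice of standard state is the last entry on this list, and it brings a 34.7 kcal/mol barrier in free energy (harmonic, 1 M) above the separated molecules at ωB97M-V/def2-TZVP//B3LYP-D3(BJ)/def2-SVP in the gas phase. With both the low modes and the standard state changed, the saddle point has a 35.5 kcal/mol barrier in free energy (low modes after Grimme, 1 M) above the separated molecules at ωB97M-V/def2-TZVP//B3LYP-D3(BJ)/def2-SVP in the gas phase.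

All of these figures start from the two molecules apart. A count can start at a second point too. From that zero the saddle point has a 33.6 kcal/mol barrier in electronic energy above the complex of the two partners at ωB97M-V/def2-TZVP//B3LYP-D3(BJ)/def2-SVP in the gas phase. In free energy the same zero brings a 31.9 kcal/mol barrier in free energy (harmonic, 1 atm) above the complex of the two partners at ωB97M-V/def2-TZVP//B3LYP-D3(BJ)/def2-SVP in the gas phase. The distance between the two zeros can also be stated directly. Counted from the complex of the two partners the barrier in electronic energy at B3LYP-D3(BJ)/def2-SVP in the gas phase is 11.3 kcal/mol higher than counted from the separated molecules. One caution: in a basis of this size each partner borrows the other's basis functions once the two are close, which lowers the complex and the transition state by a few kcal/mol against the separated molecules (basis-set superposition).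

Where does the step lead? The path has a 0.7 kcal/mol reaction energy in electronic energy between the minima at the two ends of the path at B3LYP-D3(BJ)/def2-SVP in the gas phase. The step has a -0.1 kcal/mol reaction energy in electronic energy between the minima at the two ends of the path at ωB97M-V/def2-TZVP//B3LYP-D3(BJ)/def2-SVP in the gas phase.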